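In `Fc1cccc([N:9]=[N+:6]=[N-:7])c1` the azide group hangs on an aryl ring through N9, and a fluorine atom sits on that ring at the position meta to N9. N6 is the middle nitrogen with the positive formal charge, and N7 is the terminal one with the negative formal charge. In `C[C:3]1=[CH:1]C1` the double bond C1-C3 lies inside a ring of three carbon atoms. C3 bears a methyl group and C1 bears a hydrogen atom.

Which bonds must change to reach `C[C@@:3]12C[C@@H:1]1[N:9](c1cccc(F)c1)[N:6]=[N:7]2`? N9-C1 forms and N7-C3 forms, so the aryl-bearing nitrogen ends up on the carbon with the hydrogen atom, and the terminal nitrogen on the carbon with the methyl group. C1-C3 drops to a single bond and N9-N6 drops to a single bond. The small carbon ring stays intact in the product and shares C1-C3 with the new heterocycle.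

What shape does the saddle point have? The reacting atoms N9, N6, N7, C3 and C1 form a ring of five atoms there. The geometries of the saddle point and of the minima on both sides were optimised at B3LYP-D3(BJ)/def2-SVP.

How high is the climb, and what does the step give back? A convention comes before any value: energies are given in electronic energy at B3LYP-D3(BJ)/def2-SVP in the gas phase, unless something else is named, and a barrier is counted from the separated molecules. For the step the calculation finds a 9.8 kcal/mol barrier in electronic energy above the separated molecules at B3LYP-D3(BJ)/def2-SVP in the gas phase. Across the step it arrives at a reaction energy in electronic energy between the separate, relaxed molecules of the two sides at B3LYP-D3(BJ)/def2-SVP in the gas phase that comes to -52.9 kcal/mol.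

What does the same functional give with the triple-zeta basis set? A single point yields a 12.9 kcal/mol barrier in electronic energy above the separated molecules at B3LYP-D3(BJ)/def2-TZVP//B3LYP-D3(BJ)/def2-SVP in the gas phase. Against the geometry's own level, in electronic energy in the gas phase, the change from B3LYP-D3(BJ)/def2-SVP to B3LYP-D3(BJ)/def2-TZVP//B3LYP-D3(BJ)/def2-SVP raises the barrier, counted from the separated molecules, by 3.1 kcal/mol. Alongside stands a reaction energy in electronic energy between the separate, relaxed molecules of the two sides at B3LYP-D3(BJ)/def2-TZVP//B3LYP-D3(BJ)/def2-SVP in the gas phase that comes to -46.6 kcal/mol.

What comes out at the remaining level? Here the energies on those geometries give a 14.7 kcal/mol barrier in electronic energy above the separated molecules at ωB97X-D/6-311+G(d,p)//B3LYP-D3(BJ)/def2-SVP in the gas phase. For the two sides there is a reaction energy in electronic energy between the separate, relaxed molecules of the two sides at ωB97X-D/6-311+G(d,p)//B3LYP-D3(BJ)/def2-SVP in the gas phase that comes to -56.5 kcal/mol. As for the difference, in electronic energy in the gas phase, the change from B3LYP-D3(BJ)/def2-SVP to ωB97X-D/6-311+G(d,p)//B3LYP-D3(BJ)/def2-SVP raises the barrier, counted from the separated molecules, by 4.9 kcal/mol.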